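Which bonds have to be made and broken in `O=C(c1ccc([C:8]2=[CH:2][C:5](=[O:6])[C:10](=[O:9])[O:4]2)cc1)C(F)(F)F>>O=C(c1ccc([C:8]([CH:2]=[C:5]=[O:6])=[O:4])cc1)C(F)(F)F.[C-:10]#[O+:9]`? O4-C10 and C10-C5 break, and these are the two bonds that hold C10 in the ring. No new bond forms between atoms that start apart. Every other change is a change of order between atoms that stay bonded.

What does the reactant look like? It holds a five-membered ring of C8, C2, C5, C10 and O4. C8 and C2 share the ring's carbon-carbon double bond. C2 carries the one hydrogen of the ring, and C8 carries the aryl group. C5 and C10 are neighbouring carbonyl carbons, bearing O6 and O9, and O4 links C10 back to C8. The aryl ring carries a trifluoroacetyl group in the para position, and none of its atoms bears a label in this step.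

What leaves the ring? C10 departs with O9 as carbon monoxide, `[C-:10]#[O+:9]`. C10-O9 is a double bond in the ring and a triple bond in the departing fragment.

What remains? An open chain, `[O:6]=[C:5]=[CH:2][C:8](=[O:4])c1ccc(C(=O)C(F)(F)F)cc1`, runs from the aryl group through C8, C2 and C5 to O6. O4 stays on C8, and O4-C8 rises to a double bond, which gives a ketone at C8. C2-C8 drops to a single bond. C5-C2 rises to a double bond, and C5 ends with two double bonds, one to C2 and one to O6: a ketene unit. O6-C5 is drawn double on both sides.

How high is the saddle point between the ring and the two fragments?

Each number in a solvent rests on single points at the gas-phase geometries, in electronic energy at B3LYP-D3(BJ)/def2-SVP, and is set against the gas phase; the barrier is counted from the minimum at the reactant end of the path; up to 0.5 kcal/mol counts as about the same. For the loss of C10 and O9 from the ring, the calculation finds a barrier of 27.7 kcal/mol in the gas phase. In the conductor-like model acetonitrile raises the barrier by 3.5 kcal/mol and toluene raises it by 1.9 kcal/mol. In SMD acetonitrile raises the barrier by 4.8 kcal/mol and toluene raises it by 3.0 kcal/mol. For acetonitrile SMD leaves the barrier 1.3 kcal/mol above the conductor-like model's, the larger of the two gaps between the models.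

Charges are IAO charges. The labelled atoms are the five ring atoms C8, C2, C5, C10 and O4 and the two carbonyl oxygens O6 and O9, and at them O4-C10 and C10-C5 break and O4-C8, C10-O9, C5-C2 and C2-C8 change in order, while O6-C5 changes only in its computed order. The labelled atoms bear about as much charge, whatever its sign, at the transition state as at the reactant end of the path. Of every 100 steps computed alike whose labelled atoms bear about as much charge, signs aside, at the transition state, acetonitrile in the conductor-like model lowers the barrier in 46, leaves it about the same in 36 and raises it in 18: this step is one of the 18 with the higher barrier; in SMD acetonitrile raises this step's barrier.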